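`CC(=O)OC[C:5](=O)[O:8]/[CH:2]=[N:9]/C`

The bonds to be made and broken are N9-C5 and O8-C5, in the reaction `CC(=O)OC[C:5](=O)[O:8]/[CH:2]=[N:9]/C>>CC(=O)OC[C:5](=O)[N:9](C)[CH:2]=[O:8]`. The step drawn here, read from left to right, is a Mumm rearrangement. The reactant `C/[N:9]=[CH:2]/[O:8][C:5](=O)COC(C)=O` is one open-chain molecule in which C2 carries one hydrogen, a double bond to N9 and a single bond to O8. N9 carries a methyl group besides C2 and has no bond to C5. O8 links C2 to the carbonyl carbon C5, which carries a doubly bonded oxygen and a methylene group; that methylene carbon bears an acetoxy group through oxygen. N9 and O8 are both attached to C2, and this places N9 two bonds from O8 and three bonds from C5. In the step, N9-C5 forms and O8-C5 breaks. C2-O8 rises to a double bond and C2-N9 drops to a single bond. The product `CC(=O)OC[C:5](=O)[N:9](C)[CH:2]=[O:8]` has N9 as a nitrogen with three carbon substituents: the methyl group, C5 as an amide carbonyl carbon, and C2 as a formyl carbon with its hydrogen and its double bond to O8. Both barriers count from the reactant at its lowest located minimum, at B3LYP-D3(BJ)/def2-SVP in the gas phase, with geometries and harmonic frequencies of that level; in this class one molecule passes through the saddle point. A barrier with zero-point energy is the electronic barrier plus the change in the energy that vibrations retain at absolute zero. This step's barrier: 22.1 kcal/mol in electronic energy, 21.2 kcal/mol with zero-point energy; the correction is -0.9 kcal/mol. Among 155 steps of this class the correction runs from -1.1 kcal/mol to -0.6 kcal/mol in four cases of five, with -0.8 kcal/mol as its median; the step told here lies inside that range. Expect a further step's barrier with zero-point energy to be its electronic barrier less 0.8 kcal/mol, with a margin of 0.3 kcal/mol, as in at least four of five counted steps of the class. Here: 22.1 kcal/mol less 0.8 kcal/mol leaves 21.3 kcal/mol, against 21.2 kcal/mol computed: 0.1 kcal/mol apart, inside the margin.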